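Two bonds to make, read off `C1CC12[CH:2]=[CH:7][CH:9]=[CH:3]2.O=C[CH:6]=[CH2:8]>>O=C[C@@H:6]1[C@H:3]2C3(CC3)[C@H:2]([CH:7]=[CH:9]2)[CH2:8]1`: C2-C8 and C3-C6. The step drawn here, read from left to right, is a Diels-Alder reaction. On the left stand two molecules. One is `[CH:7]1=[CH:2]C2([CH:3]=[CH:9]1)CC2`, a five-membered carbon ring with the double bonds C2-C7 and C9-C3, joined through the single bond C7-C9; the ring's fifth carbon, unlabelled, stands between C2 and C3 and is the spiro centre shared with a cyclopropane ring. The other is acrolein, `[CH2:8]=[CH:6]C=O`, with the double bond C8-C6; C8 is a methylene end, and C6 carries one hydrogen and the formyl group. On the right stands one molecule, `O=C[C@H:6]1[CH2:8][C@H:2]2[CH:7]=[CH:9][C@@H:3]1C21CC1`. C2-C8 forms and C3-C6 forms, closing a six-membered ring of C2, C7, C9, C3, C6 and C8. Nothing breaks outright, but C2-C7 drops to a single bond, C9-C3 drops to a single bond, C8-C6 drops to a single bond, and C7-C9 rises to a double bond. The unlabelled spiro carbon forms a one-carbon bridge between C2 and C3 in the product. The formyl-bearing C6 is bonded to C3, and the methylene C8 is bonded to C2.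

The energies are electronic, in the gas phase; one set of geometries, optimised at B3LYP-D3(BJ)/def2-SVP, serves both levels; reaction energies are differences between the separate, relaxed molecules of the two sides. This step's reaction energy is -14.3 kcal/mol at B3LYP/def2-SVP and -22.9 kcal/mol at B3LYP-D3(BJ)/def2-SVP: the reaction energy shifts by -8.6 kcal/mol. In this class, with 4,069 steps counted, the median shift is -9.3 kcal/mol and eight of ten fall between -11.3 kcal/mol and -7.7 kcal/mol; this step is among those counted and lies inside that span. Given a further step of the class, take 9.3 kcal/mol off its reaction energy at B3LYP/def2-SVP to estimate the one at B3LYP-D3(BJ)/def2-SVP, usually to within 2.0 kcal/mol (how far that span reaches from its median); the margin is on the shift between the two levels alone, not on how accurate either level is. This step by the rule: -14.3 kcal/mol less 9.3 kcal/mol comes to -23.6 kcal/mol; the calculation at B3LYP-D3(BJ)/def2-SVP has -22.9 kcal/mol; the two values lie 0.7 kcal/mol apart, inside the margin.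

How often such an estimate holds was counted on some computed cases of the class; for further cases it may hold less often.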